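What the forecaster could see was a pair of drawings, the list of bonds that change, and the kind of calculation that was to be asked. What the forecaster could not see was any number from that calculation. The reactant is `O[C:6](O)=[CH:9][CH2:4][NH2:3]` and the product is `O[C:6](O)([CH:9]=[CH2:4])[NH2:3]`. In the reactant the amino nitrogen N3 sits on the methylene carbon C4, which is bonded to C9, and C9 is double-bonded to C6, the carbon that bears the two hydroxyl groups. In the product N3 sits on C6 beside those two hydroxyl groups, and the double bond lies between C9 and C4. So N3-C4 breaks and C6-N3 forms. Alongside, C6-C9 drops to a single bond and C9-C4 rises to a double bond. One molecule goes in and one molecule comes out, and the reacting atoms N3, C4, C9 and C6 make up a ring of four at the saddle point.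

The forecaster reasoned that a neutral amino group shifting from one carbon to another within one molecule would have no cheap way of doing so. It pictured the nitrogen bridging both carbons at once, and it expected that arrangement to cost a great deal in charge separation. The forecaster thought the two hydroxyl groups would work in two directions: they should make C6 reluctant to accept the nitrogen lone pair, and they should also steady any positive character that builds up as the nitrogen pulls away. The forecaster concluded that the net help would be small and that the step would stay expensive. The forecaster judged the two sides to be close in energy and the motion of the nitrogen to be symmetric, so it expected a central transition state. Both changing bonds to nitrogen were expected to be stretched to about the same length there, and the forecaster guessed the forming one would be slightly the longer.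

Now to the geometry that the calculation gives. The saddle point shows lengths of 2.34 Å for N3-C4 and 2.38 Å for C6-N3 at the transition state. To judge how much bonding remains at those distances a convention is needed: bond orders are Wiberg bond orders in the IAO basis and charges are IAO charges, at B3LYP-D3(BJ)/def2-SVP on the data set's geometries. The calculation gives N3-C4 with a bond order of 0.43 at the transition state and C6-N3 with a bond order of 0.33. In the carbon chain it gives C9-C4 with a bond order of 1.53 and C6-C9 with a bond order of 1.27. On how far each nitrogen bond has come: N3-C4 stands at 58% of its change in bond order, and C6-N3 stands at 30% of its change in bond order. For the pair as a whole, the two forming and breaking bonds have made 44% of their change in bond order on average. The charges that the calculation gives are -0.75 e on N3 and 0.50 e on C6.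

The next question is what this costs, and here energies are given in electronic energy at B3LYP-D3/TZVP in the gas phase, unless something else is named, and a barrier is counted from the reactant as the data set optimised it on its own. The RGD1 data set gives the energies, at B3LYP-D3/TZVP; ours, on the set's geometries, are the bond orders and charges, at B3LYP-D3(BJ)/def2-SVP; the set assigned the saddle point to this reaction with a trained classifier, and it reports no path followed from it at a DFT level. The data set lists this step in the opposite direction: the side told here as the reactant is the one that it lists as the product, and the barrier told here is counted from the data set's own energies of the saddle point and of that side. The calculation gives a barrier of 63.9 kcal/mol in electronic energy at B3LYP-D3/TZVP in the gas phase (above the reactant as the data set optimised it on its own). For the two sides set against each other it gives a reaction energy in electronic energy at B3LYP-D3/TZVP in the gas phase (between the molecules of the two sides, each as the data set optimised it on its own) that comes to -5.1 kcal/mol. At this level the calculation makes the step more downhill than the forecast of two sides close in energy suggested. For the way back it gives a reverse barrier of 69.0 kcal/mol in electronic energy at B3LYP-D3/TZVP in the gas phase (above the product as the data set optimised it on its own).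

That leaves the verdicts, item by item. On the barrier: the blind forecast of 62.0 kcal/mol for the barrier in electronic energy at B3LYP-D3/TZVP in the gas phase (above the reactant as the data set optimised it on its own) came out 1.9 kcal/mol too low, which counts as a hit. On the place of the saddle point between the two sides: the blind forecast that the transition state would be central holds: this is a central transition state. On the breaking bond: the blind forecast of 2.00 Å for N3-C4 at the transition state came out 0.34 Å too short. On the forming bond: the forecast of 2.05 Å for C6-N3 came out 0.33 Å too short.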